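`c1(c(OCC)cccc1)-c1cc(cc2cc3n(c21)CC[N:8](CCC[CH2:1][Br:3])CC3)Cl`

A: On N8 sit two ring methylene carbons and a chain of four carbons, and the far carbon of that chain, C1, is a methylene that carries Br3: `c1(c(OCC)cccc1)-c1cc(cc2cc3n(c21)CC[N:8](CCC[CH2:1][Br:3])CC3)Cl>>c12c(c(-c3c(cccc3)OCC)cc(c2)Cl)n2c(c1)CC[N+:8]1([CH2:1]CCC1)CC2.[Br-:3]`. The chlorine and the ethoxyphenyl group stand on the aromatic rings, away from both reacting atoms.

B: Which bonds have to change?

A: N8-C1 forms and C1-Br3 breaks. The product holds a new five-membered ring. In it N8 bears a formal positive charge, and Br3 stands apart as bromide. What happens here is a displacement of bromide by an amine of the same chain, which closes a ring.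

B: What height would one expect from the structures alone?

A: The forecaster reasoned that a neutral molecule would give an ion pair here. The forecaster argued that only the attraction between the two growing charges would offset their separation. The forecaster judged N8 a fairly basic amine. The forecaster assumed that the tether would hold N8 close to C1, and it thought that only a few chain rotors would freeze.

B: And the shape of the transition state?

A: The forecaster reasoned that charge separation would demand a strong stretch of the carbon-bromine bond. The forming bond should stay clearly above its final length, and the forecaster thought that the ring constraint and the good leaving group would set its value.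

B: What does the optimised structure have?

A: It has lengths of 1.99 Å for N8-C1 and 2.54 Å for C1-Br3 at the saddle point. GFN2-xTB gave the Wiberg bond orders. Those lengths come with a bond order of 0.36 for N8-C1 at the transition state and a bond order of 0.52 for C1-Br3.

B: And for comparison, on either side of it?

A: Set beside them are C1-Br3 at 1.95 Å in the path's first minimum and N8-C1 at 1.53 Å at the path's product end.

B: How did the two lengths compare with the forecast?

A: The blind guess of 2.10 Å for N8-C1 at the saddle point came out 0.11 Å too long. For the carbon-bromine distance, the guess of 2.55 Å for C1-Br3 proved 0.01 Å too long.

B: Now the energy. How high is the climb?

A: The measure is gas-phase free energy (low modes after Grimme, at 298 K and 1 atm), from the minimum at the start of the path, if nothing else is said. The neural network potential OrbMol v2 provided both geometries and energies. The calculation arrives at a barrier that comes to 27.6 kcal/mol. The blind guess of 23.0 kcal/mol for the barrier proved 4.6 kcal/mol too low. The path was traced from one initial conformer.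

B: And the balance of the step?

A: The step comes with a 10.2 kcal/mol reaction energy between the two end minima, the products lying together as an ion pair. The potential aims to copy ωB97M-V/def2-TZVPD. The uphill reaction energy belongs to the gas phase. A polar solvent stabilises the ammonium and bromide ions, and there such a ring closure runs downhill.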